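A: In `n1nnc(-c2ccc(OC)c([c:7]2[O-:3])N)n1-c1cc(OC)c(OC)c(OC)c1.C[CH2:2][Br:8]>>c1c(-n2c(nnn2)-c2[c:7](c(N)c(cc2)OC)[O:3][CH2:2]C)cc(OC)c(OC)c1OC.[Br-:8]`, what changes at the reacting atoms, and what is the barrier?

B: Let us begin with the bonds. O3-C2 has to form and C2-Br8 has to break. The change drawn is a substitution of halide by an aryloxide. Now look at what surrounds the reacting atoms in the drawing. O3 carries the negative charge of the substrate and is bonded to C7, a carbon of a benzene ring. One ring neighbour of C7 bears an amino group, and the other bears a tetrazole ring. That tetrazole ring carries a second benzene ring with three methoxy groups. On the other partner, C2 is the methylene carbon of the bromoethane, with a methyl group and Br8 attached. On the product side, O3 is bonded to both C7 and C2, and Br8 is a bromide ion with the negative charge.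

This leaves several open questions. How stretched is C2-Br8 in the transition structure, and how close are O3 and C2 there? What is the bond between C7 and O3 like at that point? Which partner gives up charge? And how high is the climb?

Take the lengths. In the reactants the calculation finds C2-Br8 of length 1.98 Å at the reactant end of the path. The saddle point shows lengths of 2.03 Å for O3-C2 and 2.50 Å for C2-Br8 at the transition state. In the product we find O3-C2 measuring 1.45 Å at the end of the path.

A second measure helps here: GFN2-xTB provided both the charges and the Wiberg bond orders. At the transition state the computed structure has an O3-C2 bond order of 0.33 at the saddle point, beside a C2-Br8 bond order of 0.49. The bond between C7 and O3 belongs in this picture too, with a C7-O3 bond order of 1.30.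

Now the charge between the two partners: the substrate has given up charge at the saddle point, and the bromoethane has taken up charge at the transition state.

That leaves the height of the step. One convention comes with the energy: the scale is gas-phase free energy (Grimme's treatment of low modes, at 298 K and 1 atm), from the partners' complex, save where noted. A neural network potential named OrbMol v2 provided the structures and energies. For this step the computation gives a barrier of 18.5 kcal/mol. The barrier is that of one starting conformer. The potential was fitted to ωB97M-V/def2-TZVPD.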